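The question is which bonds change, and between which atoms, in `F[C:3]1=[CH:1][C@@H:2](c2ccccc2)[N:6]=[N:8][CH2:5]1>>F[C:3](/[CH:1]=[CH:2]\c1ccccc1)=[CH2:5].[N:6]#[N:8]`. As drawn, from left to right, this step is a retro-Diels-Alder loss of dinitrogen from a 3,6-dihydropyridazine to a diene. C2-N6 and C5-N8 have to be broken, and no bond has to be made between atoms that were apart. The reactant is a six-membered ring of C3, C1, C2, N6, N8 and C5, with a double bond between the two nitrogens and a carbon-carbon double bond at C1-C3. C2 is a stereocentre bearing one hydrogen and a phenyl group, C5 is a methylene group, C3 carries fluorine, and C1 carries one hydrogen. When both carbon-nitrogen bonds are broken, the ring is open and two molecules stand in its place. N8-N6 rises to a triple bond in dinitrogen. In the diene, C2-C1 rises to a double bond, C3-C5 rises to a double bond, and C1-C3 drops to a single bond. The diene is drawn with the phenyl group and C3 on the same side of C2-C1, and C5 is its terminal methylene carbon. Barriers are heights above the reactant at its lowest located minimum; a solvent model enters by single points alone, on the geometries optimised in the gas phase; one level serves throughout, B3LYP-D3(BJ)/def2-SVP, and the energies are electronic. This step has a barrier of 9.1 kcal/mol in the gas phase and one of 10.2 kcal/mol in a conductor-like polarizable continuum model of toluene, a shift of +1.1 kcal/mol with the change of medium. In the class as counted, 345 steps, the median of the shifts is +1.0 kcal/mol, and +0.5 kcal/mol to +1.2 kcal/mol is the span of eight in ten; this step, itself counted, lies within that span. As for a further step of this class, the barrier in the conductor-like model of toluene is estimated as the one in the gas phase plus 1.0 kcal/mol; the margin that goes with the estimate is 0.5 kcal/mol, the farthest that the span runs from its median; the margin speaks of the shift alone and leaves open whether the continuum model is right. On the present step 9.1 kcal/mol plus 1.0 kcal/mol comes out at 10.1 kcal/mol; the barrier computed in the conductor-like model of toluene is 10.2 kcal/mol; the two lie 0.1 kcal/mol apart, inside the margin; had nothing been added, 1.1 kcal/mol would lie between the two.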